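A: Take the forecaster's first thought on this drawing: `[c:10]1([nH:6]cccc1)=[O:9].CC(C)(C)O[C@:7](Oc1ccccc1)([N@H+:3](CC[C@@]1(c2ccccn2)CCOC2(CCCC2)C1)CC1CCCC1)[O-:11]>>c1ccc(O[C@@:7]([N:3](CC[C@@]2(c3ccccn3)CCOC3(C2)CCCC3)CC2CCCC2)([OH:11])OC(C)(C)C)cc1.[n:6]1cccc[c:10]1[OH:9]`. It reasoned that the pyridone would act as a shuttle with two ends.

B: What is the step, in plain terms?

A: As drawn, the step is a proton relay by way of 2-pyridone that turns a zwitterionic tetrahedral adduct into the neutral one.

B: Which atoms are involved?

A: In the reactants H6 is bonded to N6 and H3 is bonded to N3. N3 carries a positive formal charge and O11 a negative one. O11-H6 and H3-O9 form, while N3-H3 and N6-H6 break.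

B: What did the forecaster make of those charges?

A: The forecaster reasoned that charge separation across N3 and O11 would be very costly in the gas phase. It expected a high-energy reactant, and it expected the neutralising of both charges to release considerable energy. The forecaster judged that this release would outweigh the tautomerisation penalty paid by the pyridone.

B: And the height of the barrier?

A: The forecaster reasoned that a strongly downhill step should pay mostly for distortion. That distortion would bring the ring of weak contacts into alignment around C7. The tert-butoxy group, the phenoxy group and the amine substituents should restrict the geometry there.

B: Which proton did it watch?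

A: The forecaster expected H6 to be the leading proton. It reasoned that the demand of the alkoxide would drive the event. It also thought the contact from N6 to O11 would be very short in the reactant. H6 should therefore sit near the midpoint between N6 and O11 at the saddle. N6-H6 should be stretched well beyond its normal length. O11-H6 should be slightly longer than N6-H6.

B: What are the energies?

A: The scale is gas-phase electronic energy, from the starting minimum; at the reactant end the molecules lie together as one complex. The source of coordinates and energies is a neural network potential, OrbMol v2. The calculation sets a reaction energy of 2.0 kcal/mol from one end of the path to the other, where the products stay together as one complex. At this level, from complex to complex, the guess of a downhill step did not hold. The climb comes out as a barrier of 6.4 kcal/mol. The blind forecast of 3.0 kcal/mol for the barrier was 3.4 kcal/mol too low. The start is one located arrangement of the partners, in one conformer, which need not be the lowest.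

B: What happens around H3?

A: N3-H3 appears with an N3-H3 distance of 1.04 Å at the reactant end, next to N3-H3 at 1.21 Å in the transition structure. On the pyridone side the optimised structures give H3-O9 at 1.31 Å at the transition state, next to H3-O9 at 1.00 Å at the end of the path.

B: How far have those bonds changed?

A: The bond orders are Wiberg values, by GFN2-xTB. For H3 the computation gives an N3-H3 bond order of 0.52 at the saddle point and an H3-O9 bond order of 0.35. The two carbon-oxygen bonds come with a C7-O11 bond order of 1.06 and an O9-C10 bond order of 1.31.

B: And H6, between N6 and O11?

A: Its two bonds carry an O11-H6 bond order of 0.69 and an N6-H6 bond order of 0.17. On the oxygen side the lengths are O11-H6 at 0.99 Å at the path's end, next to O11-H6 at 1.04 Å in the transition state. The guess of 1.28 Å for O11-H6 was 0.24 Å too long.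

B: And on the nitrogen side?

A: There the optimised structures pair N6-H6 at 1.05 Å at the start of the path with N6-H6 at 1.57 Å at the saddle. The forecast of 1.22 Å for N6-H6 lay 0.35 Å too short. The potential mimics ωB97M-V with def2-TZVPD. To match DFT on similar steps, the energy of the saddle point was lowered by three tenths of a kcal/mol. Zero-point energy is missing from the electronic energies, and a hydrogen moves in this step.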